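The carbene `[Cl:7][C:4][Cl:3]` has a single carbon, C4, and the only substituents on it are the two chlorine atoms Cl3 and Cl7. The alkyne `[CH:2]#[C:6]CC(F)(F)F` offers two reacting atoms, joined by the triple bond. C2 is the terminal carbon and bears one hydrogen. C6 is the internal carbon and bears a methylene group. That methylene group carries the trifluoromethyl group, and the three fluorine atoms sit on a carbon two bonds away from C6. In the drawn product `FC(F)(F)C[C:6]1=[CH:2][C:4]1([Cl:7])[Cl:3]`, C4 is bonded to both C2 and C6 and keeps Cl3 and Cl7. C2 keeps its hydrogen and C6 keeps its methylene group. The drawn product holds a three-membered ring. Two bonds form, C4-C2 and C4-C6, and C2-C6 goes from the triple bond of the alkyne to the double bond of the ring.

The step drawn here, read from left to right, is an addition of a singlet carbene to an alkyne (a cyclopropene forms).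

From the structures one would expect both new bonds to arise in the same transition state, and the approach should be uneven. The forecaster reasoned that the trifluoromethyl group would drain density from the triple bond. It reasoned that the alkyne would then be a weaker donor toward the electrophilic carbene, and it expected a barrier above that of a simple alkyl alkyne. The carbene should lean toward the terminal carbon C2, and the forecaster expected C4-C2 to change before C4-C6. The forecaster thought that a very reactive carbene and a strongly exothermic step should give an early transition state. The forecaster pictured a single transition state with no intermediate. It expected the second bond to close in a distinct later phase of the same descent, and the path should then run in two stages.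

The path itself comes next, starting from the complex of the two partners. Unless something else is named, an energy here is an electronic energy at B3LYP-D3(BJ)/def2-SVP in the gas phase, and a barrier is counted from the complex of the two partners. Charges are IAO charges and bond orders are Wiberg bond orders in the IAO basis. What there is to follow is the pair of contacts that C4 makes with C2 and C6, each with a distance and a bond order.

Where on the path is the summit? The transition state lies at 34% of the stretch of the path in which the bonds change. How far have the two contacts of C4 come at that structure, and what does it cost to get there? At 34% of the stretch of the path in which the bonds change the electronic energy at B3LYP-D3(BJ)/def2-SVP in the gas phase is 4.2 kcal/mol above the complex of the two partners, with C4-C2 at 2.61 Å (bond order 0.28), C4-C6 at 2.11 Å (0.31). The guess that the carbene would lean toward C2 does not hold: at the transition state C4 is closer to C6. The calculation assigns this saddle point a barrier in electronic energy above the complex of the two partners at B3LYP-D3(BJ)/def2-SVP in the gas phase that comes to 4.2 kcal/mol. A second evaluation of its energy gives a barrier in electronic energy above the complex of the two partners at ωB97M-V/def2-TZVP//B3LYP-D3(BJ)/def2-SVP in the gas phase that comes to 7.8 kcal/mol. On the height of this summit, the blind forecast of 9.0 kcal/mol for the barrier in electronic energy above the complex of the two partners at B3LYP-D3(BJ)/def2-SVP in the gas phase came out 4.8 kcal/mol too high. The blind forecast that the transition state would be early holds: judged by how far the bond changes have come, the transition state is early.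

Do the two new bonds change together or one after the other? C4-C2 is half changed at 50% of the stretch of the path in which the bonds change, and C4-C6 is half changed at 45% of that stretch. As to the sequence, the blind forecast that C4-C2 would change before C4-C6 along the path has the numbers leaning against it: they put C4-C6 ahead, though not by enough on every measure for a firm call.

The remaining question is the shape of the path as a whole. The forecast that the path would run in two stages does not hold: the path runs in one stage.

Beyond the saddle point, the contacts of C4 with C2 and C6 are again the thing to read. At 98% of the stretch of the path in which the bonds change the electronic energy at B3LYP-D3(BJ)/def2-SVP in the gas phase is 45.4 kcal/mol below the complex of the two partners, with C4-C2 at 1.71 Å (bond order 0.89), C4-C6 at 1.45 Å (1.01). At 98% of that stretch the path is not yet at its end: the energy there lies 21.5 kcal/mol above the minimum at the product end of the path. The whole step comes out with a reaction energy of -66.9 kcal/mol in electronic energy between the minima at the two ends of the path at B3LYP-D3(BJ)/def2-SVP in the gas phase.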